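`C[C:9](C)=[S+:2][O-:8].N#Cc1cccc([C:7]#[CH:4])c1>>C[C:9]1(C)[S:2][O:8][C:7](c2cccc(C#N)c2)=[CH:4]1`

`C[C:9](C)=[S+:2][O-:8].O=[N+]([O-])c1ccc([C:7]#[CH:4])cc1>>C[C:9]1(C)[S:2][O:8][C:7](c2ccc([N+](=O)[O-])cc2)=[CH:4]1`

As drawn, from left to right, either reaction is a 1,3-dipolar cycloaddition of a sulfine (a thiocarbonyl oxide) to an alkyne.

The single change between the two structures lies in the aryl group on C7: the 3-cyanophenyl member bears a cyano group meta to the ring carbon attached to C7, and the 4-nitrophenyl member bears a nitro group para to that carbon. Everything else in the two drawings is identical. The sulfine is the same molecule in both members: C9 carries two methyl groups and a double bond to S2, and S2 carries O8, with a formal positive charge on S2 and a formal negative charge on O8. The alkyne partner is terminal: C4 holds a hydrogen, C7 holds the aryl ring, and a triple bond joins them. Two bonds form in each reaction, C9-C4 and O8-C7, and no bond is drawn as breaking. C9-S2 drops to a single bond, and C4-C7 stands as a double bond in the product. The aryl ring stands directly on C7, an atom that gains a bond, while the cyano and nitro groups stand on that ring, away from the reacting atoms. Each product is a five-membered ring running C9, S2, O8, C7, C4, with the two methyl groups on C9, the aryl group on C7, and no formal charges on the ring atoms.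

Both members' barriers are counted from the separated molecules; no structure is optimised anew in the solvent model: the geometries are the gas-phase ones; no lower barrier is named where the two lie within 1.0 kcal/mol; the numbers compared are electronic energies at B3LYP-D3(BJ)/def2-SVP. For the 3-cyanophenyl member the barrier in the gas phase is 12.6 kcal/mol, for the 4-nitrophenyl member it is 11.9 kcal/mol: the two lie 0.7 kcal/mol apart, too close to call. In a conductor-like polarizable continuum model of acetonitrile the barrier is 14.7 kcal/mol for the 3-cyanophenyl member and 13.4 kcal/mol for the 4-nitrophenyl member: the 4-nitrophenyl member has the lower one, by 1.3 kcal/mol. With the change of medium the 3-cyanophenyl member's barrier moves by +2.1 kcal/mol and the 4-nitrophenyl member's by +1.5 kcal/mol; with its sign, as the 4-nitrophenyl member's barrier less the 3-cyanophenyl member's, the gap reads -0.7 kcal/mol and then -1.3 kcal/mol: a move of 0.6 kcal/mol. With 562 pairs of 457 reactions of this class counted, the sizes of the moves have these medians: 3.0 kcal/mol for a barrier, 0.4 kcal/mol for a gap; for eight of ten gaps the move is 1.0 kcal/mol or less; 276 of the pairs have a gap that is called in the gas phase: in the conductor-like model of acetonitrile the order is kept in 221 of these, turned round in 1 and too close to call in 54; this pair is one of those counted. If a further pair of this class is in question, what the gap is in the gas phase serves as the estimate in the conductor-like model of acetonitrile, and 1.0 kcal/mol is what eight of ten keep within; the barriers themselves move at least twice as far: 3.0 kcal/mol in the median against 0.4 kcal/mol; none of these numbers says how accurate the continuum model is. This pair's own move of the gap, 0.6 kcal/mol, lies within the 1.0 kcal/mol of eight in ten; in the gas phase the two are too close to call; in the conductor-like model of acetonitrile the 4-nitrophenyl member has the lower barrier.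

How often such an estimate holds was counted on some computed cases of the class; for further cases it may hold less often.

With the geometries unchanged, a better level, ωB97M-V/def2-TZVP, gives gas-phase barriers of 23.1 kcal/mol for the 3-cyanophenyl member and 22.8 kcal/mol for the 4-nitrophenyl member.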